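The forecaster had the structures, the bonds that change and the question to go on; it had no number from the calculation. No energy, no distance, no charge. A chemist at the drawing board starts from the same place. Written with labels on the reacting atoms, the change is `[OH+]=[C:1]([CH:6]=[CH2:8])[C:7](c1ccco1)=[CH2:9]>>O[C:1]1=[C:7](c2ccco2)[CH2:9][CH2:8][CH+:6]1`.

The starting cation `[CH2:8]=[CH:6][C:1](=[OH+])[C:7](=[CH2:9])c1ccco1` is a protonated ketone. C1 carries the oxygen and two arms. One arm runs from C6 to the methylene end C8, the other runs from C7 to the methylene end C9, and C7 also bears the furyl group. The product `O[C:1]1=[C:7](c2ccco2)[CH2:9][CH2:8][CH+:6]1` has a five-membered ring with a hydroxy group and the furyl group attached. C8 and C9 are the ends that meet. C8-C9 forms, and it is the one new bond of the step. C8-C6 drops to a single bond, and so do C7-C9 and the bond from C1 to the oxygen, while C1-C7 rises to a double bond. C6-C1 is drawn single on both sides, so any change there is for the bond orders to tell. The positive charge is drawn on the oxygen at the start and on C6 at the end.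

The forecaster reasoned that the two arms would have to twist out of their conjugation with the oxygen before the ends could meet. It judged that this lost conjugation would be the main cost of the barrier. The forecaster mistakenly expected the furyl group to donate strongly into the starting cation, where the group is in fact cross-conjugated and cannot take up the charge by resonance. On that premise, the donation should stabilize the starting structure and should push the barrier up. It reasoned that the furyl group would help the product less than the reactant, but that is backwards, since in the product C7 shares the charge as one end of an allyl cation. The forecaster wrongly thought that the hydroxy group on C1 would stabilize the product cation strongly; C1 is the middle carbon of the allyl unit, where resonance puts no charge. On balance the forecaster guessed a barrier somewhat above that of the bare parent.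

For the new bond the forecaster pictured a saddle point with the ends still well separated. It expected the arms to be only partly rotated there, and it guessed a distance for C8-C9. The forecaster reasoned that both ends of the step would be stabilized cations. It concluded that the transition state should be central, neither notably early nor late.

Now the calculation. The level is ωB97M-V/def2-TZVP//B3LYP-D3(BJ)/def2-SVP in the gas phase and the energies are given in electronic energy with zero-point energy, unless something else is named; a barrier is counted from the reactant at its lowest located minimum. The saddle point between the two cations has a single imaginary frequency of 391i cm-1, and along the path the bonds change in one stage.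

How high is the climb? The barrier in electronic energy with zero-point energy above the reactant at its lowest located minimum in the gas phase, always with the saddle point and the minima on both sides as optimised at B3LYP-D3(BJ)/def2-SVP, comes to 14.4 kcal/mol at B3LYP-D3(BJ)/def2-SVP, 13.4 kcal/mol at B3LYP/6-31G(d), 13.1 kcal/mol at PBE0-D3(BJ)/def2-SVP, 14.5 kcal/mol at ωB97X-D/def2-TZVP and 14.7 kcal/mol at ωB97M-V/def2-TZVP. The blind forecast of 17.0 kcal/mol for the barrier in electronic energy with zero-point energy above the reactant at its lowest located minimum at ωB97M-V/def2-TZVP//B3LYP-D3(BJ)/def2-SVP in the gas phase was 2.3 kcal/mol too high.

Solvent is the next thing a chemist asks about. Going from the gas phase to the SMD (solvation model based on density) continuum model of toluene at B3LYP-D3(BJ)/def2-SVP, in electronic energy, lowers the barrier, counted from the reactant at its lowest located minimum, by 1.5 kcal/mol. In the same way, going from the gas phase to the SMD (solvation model based on density) continuum model of acetonitrile at B3LYP-D3(BJ)/def2-SVP, in electronic energy, lowers the barrier, counted from the reactant at its lowest located minimum, by 3.3 kcal/mol. The ring closure as a whole comes with a reaction energy in electronic energy with zero-point energy between the separate, relaxed molecules of the two sides at ωB97M-V/def2-TZVP//B3LYP-D3(BJ)/def2-SVP in the gas phase that comes to -25.0 kcal/mol.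

On to the new bond itself. The closed ring has a C8-C9 distance of 1.54 Å at the product end of the path. The saddle point has a C8-C9 distance of 2.35 Å at the transition state. The forecast of 2.15 Å for C8-C9 was 0.20 Å too short.

Next, the electrons. The bond orders are of Wiberg's kind, in the IAO basis and the charges are IAO charges, at B3LYP-D3(BJ)/def2-SVP. For C8 the path opens with a charge of -0.14 e on C8 at the reactant end of the path and then shows a charge of -0.16 e on C8 at the transition state. For C9 it opens with a charge of -0.18 e on C9 at the reactant end of the path and then shows a charge of -0.19 e on C9 at the transition state.

Then the bond orders. The forming bond has a C8-C9 bond order of 0.33, and C8-C9 has made 29% of its change in bond order. Alongside it the saddle point carries a C8-C6 bond order of 1.49, a C7-C9 bond order of 1.42 and a C6-C1 bond order of 1.36. The blind forecast that the transition state would be central does not hold: the saddle point is early.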